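Which bonds change in `CO[C:1]1=[CH:2][CH:3]=[CH:4]C1.N#C[C:6]#[CH:9]>>CO[C@@:1]12C[C@@H:4]([CH:3]=[CH:2]1)[CH:9]=[C:6]2C#N`, and how high is the barrier of this step? As drawn, from left to right, this step is a Diels-Alder reaction with an alkyne as the dienophile. A methoxy group sits on C1 of the diene `CO[C:1]1=[CH:2][CH:3]=[CH:4]C1`, and C2, C3 and C4 each carry one hydrogen. The ring of five carbons is closed by an unlabelled methylene carbon, which is bonded to both C1 and C4, the two ends of the diene. C1-C2 and C3-C4 are drawn as double bonds, with the single bond C2-C3 between them. The dienophile `N#C[C:6]#[CH:9]` is cyanoacetylene: C6 and C9 are joined by a triple bond, a cyano group sits on C6, and C9 carries one hydrogen. Two bonds form. C1-C6 joins the end of the diene that bears the methoxy group to the end of the alkyne that bears the cyano group, and C4-C9 joins the two ends that carry hydrogen. No bond breaks. In the same step C2-C3 rises to a double bond, C1-C2 drops to a single bond, C3-C4 drops to a single bond, and C6-C9 drops to a double bond. The product `CO[C@@:1]12[CH:2]=[CH:3][C@@H:4]([CH:9]=[C:6]1C#N)C2` is bicyclic: C1 and C4 are now linked by three bridges, namely the methylene carbon, the new double bond C2-C3 and the double bond C6-C9. C1 now bears the methoxy group and three carbons, C4 bears its hydrogen and three carbons, and the cyano group stays on C6. Geometries from B3LYP-D3(BJ)/def2-SVP; on them electronic energies in the gas phase, barriers from the separated molecules. This step's barrier is 13.6 kcal/mol at B3LYP/def2-SVP and 5.5 kcal/mol at B3LYP-D3(BJ)/def2-SVP: it moves by -8.1 kcal/mol. That move has a median of -8.5 kcal/mol in its class (78 steps computed alike) and runs from -9.8 kcal/mol to -7.3 kcal/mol in eight of ten: this step lies inside that span. In eight of ten or more of these steps the class's median, added to the barrier at B3LYP/def2-SVP, gave the barrier at B3LYP-D3(BJ)/def2-SVP to within 1.3 kcal/mol: on a next step of the class computed alike allow for that much. For this step too the sum came within the allowance: 5.1 kcal/mol, 0.4 kcal/mol from its barrier at B3LYP-D3(BJ)/def2-SVP; taken as it is, the barrier at B3LYP/def2-SVP misses that at B3LYP-D3(BJ)/def2-SVP by 8.1 kcal/mol; this step is one of the 78 steps counted. B3LYP-D3(BJ)/def2-SVP puts this step's barrier too low: on the same geometries ωB97M-V/def2-TZVP gives 13.3 kcal/mol.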